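Groups on the reacting atoms, as drawn in `CC[C-:7]([N+:1]#[C:8]C)[CH:5]=[C:3](C)[CH3:2]>>CC[C:7](/[N:1]=[CH:8]/C)=[CH:5]/[C:3](C)=[CH2:2]`: C7 carries an ethyl group and the vinyl carbon C5, and C8 carries a methyl group. C3, at the far end of the vinyl group, bears two methyl groups, and one of them is C2, the carbon that holds H2.

The step drawn here, read from left to right, is a [1,6] shift of hydrogen from a methyl group, cis to the dipole on the far carbon of the vinyl group, to the nitrile carbon of a C-vinyl nitrile ylide, giving a 2-azatriene.

In the reactant, the formal charges stand on two neighbours: plus on N1, minus on C7. N1 is joined to C8 by a triple bond, and C8 carries no hydrogen. C2 and C8 are the two ends of a six-atom chain running through C3, C5, C7 and N1. H2 passes from C2 to C8: H2-C2 breaks and H2-C8 forms. C2-C3 rises to a double bond, which makes C2 a methylene end. C3-C5 drops to a single bond, and C5-C7 rises to a double bond. The product is drawn with no formal charges. Its C8 bears the former H2 and the methyl group, and a double bond joins it to N1.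

Barriers are heights above the reactant at its lowest located minimum; a solvent model enters by single points alone, on the geometries optimised in the gas phase; one level serves throughout, B3LYP-D3(BJ)/def2-SVP, and the energies are electronic.

This step has a barrier of 12.8 kcal/mol in a conductor-like polarizable continuum model of acetonitrile and one of 13.7 kcal/mol in the SMD (solvation model based on density) continuum model of acetonitrile: a change of +0.9 kcal/mol.

Among the steps counted for the class, 166 in all, eight of ten shifts lie from +0.5 kcal/mol to +0.8 kcal/mol, around a median of +0.6 kcal/mol; this step, itself counted, lies above that span.

As for a further step of this class, the barrier in the conductor-like model of acetonitrile plus 0.6 kcal/mol serves as the estimate of the one in the SMD model of acetonitrile, plus or minus 0.2 kcal/mol, the span's greatest distance from the median; that margin is on the change of model alone.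

Taking this step as the case, 12.8 kcal/mol plus 0.6 kcal/mol is 13.4 kcal/mol; computed in the SMD model of acetonitrile, the barrier is 13.7 kcal/mol; the two lie 0.3 kcal/mol apart, outside the margin; the barrier in the conductor-like model of acetonitrile, left as it is, lies 0.9 kcal/mol from the value computed in the SMD model of acetonitrile.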